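A: The forecaster saw the drawn structures, the bonds that change, the level and the medium, and no number of the calculation. The reaction is `C[NH:6][NH:3][C:8](C)(C)[CH:7]=O>>C[C:8](C)=[NH:3].C[NH:6][CH:7]=O`.

B: What do the drawings say by themselves?

A: In the reactant `C[NH:6][NH:3][C:8](C)(C)[CH:7]=O` the carbon C8 carries two methyl groups, the nitrogen N3 and the formyl carbon C7. N3 is bonded to N6, which bears a methyl group. In the products, `C[C:8](C)=[NH:3]` and `C[NH:6][CH:7]=O`, N6-C7 forms. C8-C7 breaks. N3-N6 breaks. C8-N3 rises to a double bond. The reacting atoms N6, N3, C8 and C7 make a ring of four at the transition state.

B: How did the forecaster reason toward a barrier?

A: The forecaster reasoned that a ring of four atoms is a costly arrangement for such an exchange of bonds. It reasoned that the migrating formyl carbon would have to share its orbitals between the carbon it leaves and the nitrogen it approaches. The forecaster thought that N3 would have to build its double-bond character while partly attached to N6. The forecaster expected the two methyl groups on C8 to help the developing imine carbon, but it expected that help to leave the cost of the ring in place.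

B: And the geometry?

A: Both breaking bonds were expected to be stretched but not severed. The forecaster expected the carbon-carbon bond to be the longer of the two, because it pictured that contact as the more distant one in the ring. The forecaster judged that the transition state should be central.

B: Then the saddle point. What are the distances?

A: The calculation gives 1.58 Å for N6-C7 and 1.77 Å for C8-C7 and 1.95 Å for N3-N6 at the transition state. The forecast that the carbon-carbon bond would be the longer of the two breaking bonds does not hold.

B: Lengths of different kinds of bond are awkward to set side by side. Are there bond orders?

A: Yes; bond orders are Wiberg bond orders in the IAO basis and charges are IAO charges, at B3LYP-D3(BJ)/def2-SVP on the data set's geometries. The calculation gives N6-C7 with a bond order of 0.79 at the transition state, C8-C7 with a bond order of 0.60 and N3-N6 with a bond order of 0.51. For the bond that becomes the imine double bond it gives C8-N3 with a bond order of 1.21.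

B: How far has each bond come?

A: On the forming bond: N6-C7 has made 63% of its change in bond order. On the two breaking bonds: C8-C7 has made 37% of its change in bond order, and N3-N6 has made 49% of its change in bond order. On the average: the three forming and breaking bonds have made 50% of their change in bond order on average.

B: Now the energies. Under which convention?

A: Here energies are given in electronic energy at B3LYP-D3/TZVP in the gas phase, unless something else is named, and a barrier is counted from the reactant as the data set optimised it on its own. The energies are the RGD1 data set's own, at B3LYP-D3/TZVP; the set assigned the saddle point to this reaction with a trained classifier and reports no path followed from it at a DFT level; bond orders and charges are ours, at B3LYP-D3(BJ)/def2-SVP on the data set's geometries.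

B: How high is the climb?

A: The calculation gives a 53.8 kcal/mol barrier in electronic energy at B3LYP-D3/TZVP in the gas phase (above the reactant as the data set optimised it on its own).

B: And the two sides against each other?

A: The calculation gives a reaction energy in electronic energy at B3LYP-D3/TZVP in the gas phase (between the molecules of the two sides, each as the data set optimised it on its own) that comes to -26.6 kcal/mol. For the way back it gives a reverse barrier of 80.4 kcal/mol in electronic energy at B3LYP-D3/TZVP in the gas phase (above the separate products, each as the data set optimised it on its own).

B: Then the verdicts, item by item. The barrier?

A: On the barrier: the blind forecast of 47.0 kcal/mol for the barrier in electronic energy at B3LYP-D3/TZVP in the gas phase (above the reactant as the data set optimised it on its own) lies 6.8 kcal/mol under the calculated value.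

B: The carbon-carbon distance?

A: On C8-C7: the blind forecast of 2.15 Å for C8-C7 at the transition state is 0.38 Å longer than the calculated value.

B: The nitrogen-nitrogen distance?

A: On N3-N6: the forecast of 1.85 Å for N3-N6 is 0.10 Å shorter than the calculated value and counts as a hit.

B: And the look of the transition state?

A: On its position: the blind forecast that the transition state would be central holds: the saddle point is central.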